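Read from the structures, `CO[C:8]1=[CH:3][C:4](=O)[C@@H:1]1C>>CO/[C:8]([CH:3]=[C:4]=O)=[CH:1]/C` carries a methoxy group on C8, a methyl group on C1 and a carbonyl oxygen on C4. As drawn, from left to right, this step is an electrocyclic ring opening of a cyclobutenone to a vinylketene. The reactant, `CO[C:8]1=[CH:3][C:4](=O)[C@@H:1]1C`, is a ring of four carbon atoms: C8, C3, C4 and C1, in that order around the ring, with C1 closing back onto C8. The ring double bond joins C8 and C3. C3 carries one hydrogen and lies between the methoxy-bearing C8 and the carbonyl carbon C4. C1 is the one tetrahedral atom of the ring and a stereocentre as drawn; it bears the methyl group and one hydrogen, and it is bonded to both C4 and C8. The methoxy group stands on the alkene carbon next to C1, and the methyl group stands on the ring carbon next to the carbonyl carbon.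

Four bonds change on the way to the open chain `C/[CH:1]=[C:8](\[CH:3]=[C:4]=O)OC`. C4-C1 breaks, and the ring is lost. C3-C8 drops to a single bond. C4-C3 rises to a double bond, and C4, which keeps its oxygen, is now the central carbon of the ketene unit, with double bonds on both sides. C8-C1 rises to a double bond, and this new alkene joins the methoxy-bearing C8 to C1, which now bears the methyl group and its hydrogen and is a stereocentre no longer. The new double bond is drawn with the methyl group on C1 trans to the methoxy group on C8. C3, with its hydrogen, links that alkene to the ketene unit.

Counted from the reactant at its lowest located minimum: electronic energies, gas phase, geometries from B3LYP-D3(BJ)/def2-SVP throughout. The barrier of this step: 27.3 kcal/mol at B3LYP-D3(BJ)/def2-SVP; 26.0 kcal/mol at B3LYP-D3(BJ)/def2-TZVP; the move, -1.3 kcal/mol. Over 578 steps of the class, computed alike, that change has a median of -1.3 kcal/mol; its middle eight tenths run from -2.1 kcal/mol to -0.7 kcal/mol: this step lies inside that span. In eight of ten or more of these steps the class's median, added to the barrier at B3LYP-D3(BJ)/def2-SVP, gave the barrier at B3LYP-D3(BJ)/def2-TZVP to within 0.8 kcal/mol: on a next step of the class computed alike allow for that much. Tried on this step: 26.0 kcal/mol expected, 26.0 kcal/mol found at B3LYP-D3(BJ)/def2-TZVP: off by 0.0 kcal/mol, inside the allowance.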